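Start with what the forecaster had in front of it: the two structures, the bonds that change, the level, the medium and the question. What it could not see was any number of the calculation, so keep that in mind as you follow its reasoning.

Here is the step as drawn: `CCS/[CH:3]=[CH:4]/[CH:7]=[CH2:9].CCOC(=O)[C:8]#[CH:1]>>CCOC(=O)[C:8]1=[CH:1][C@@H:3](SCC)[CH:4]=[CH:7][CH2:9]1`. As drawn, from left to right, this step is a Diels-Alder reaction with an alkyne as the dienophile. Turning an acyl group about its bond to the alkyne carbon can give more than one saddle point, and only one of them is given here, so its barrier is not shown to be the lowest; in a check of twelve reactions of ester and ketone alkynes (b3lyp-d3bj with def2-svp, three starts each, one group turned) two or three were found, the next about as high as the lowest on ten. Partner A is `[CH2:9]=[CH:7]/[CH:4]=[CH:3]/SCC`, which bears C3, C4, C7 and C9, and partner B is `[CH:1]#[C:8]C(=O)OCC`, which bears C1 and C8.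

Read the drawing with me. C3 carries the ethylthio group and C8 carries the ester group. The new bonds are C3-C1 and C9-C8, so a ring of six atoms closes. In that ring C7-C4 rises to a double bond, while C9-C7 and C4-C3 each drop to a single bond and C8-C1 drops from a triple to a double bond.

What can you say from the drawing alone? The forecaster reasoned that the sulfur donor should raise the occupied frontier level of partner A. It expected the ester acceptor to lower the vacant level of partner B. That pairing should bring the barrier below that of the unsubstituted parent pair. The forecaster reasoned further that the donor on C3 would push the largest frontier amplitude to C9. It expected the ester to make C1 the most electron-poor site. The best overlap would then pair C9 with C1. This path would therefore be mismatched and should cost more than the alternative. The forecaster concluded with a single figure for the barrier above the separated molecules.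

And the geometry? The forecaster reasoned that C1 would carry the larger vacant-orbital amplitude and that sulfur could stabilize developing charge or radical character on C3. It expected C3-C1 to be the shorter forming bond and C9-C8 the longer one, and it guessed a length for each. It judged that the rigid alkyne and a ring closure not very exothermic per bond would make the transition state central, but the second premise is mistaken: such a Diels-Alder reaction with an alkyne is strongly exothermic.

Now to the calculation. How high is the barrier? Here the level is ωB97M-V/def2-TZVP//B3LYP-D3(BJ)/def2-SVP in the gas phase, energies are told in electronic energy and a barrier is measured from the separated molecules, save where something else is named. In the calculation, on the geometries optimised at B3LYP-D3(BJ)/def2-SVP, the saddle point's and those of the minima on both sides, the barrier in electronic energy above the separated molecules in the gas phase comes to 12.5 kcal/mol at B3LYP-D3(BJ)/def2-SVP, 17.6 kcal/mol at M06-2X/def2-TZVP, 10.7 kcal/mol at PBE0-D3(BJ)/def2-SVP, 19.6 kcal/mol at ωB97X-D/def2-TZVP and 17.9 kcal/mol at ωB97M-V/def2-TZVP. The blind forecast of 21.0 kcal/mol for the barrier in electronic energy above the separated molecules at ωB97M-V/def2-TZVP//B3LYP-D3(BJ)/def2-SVP in the gas phase proved 3.1 kcal/mol too high.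

What does it cost to bring the two partners into shape? The electronic distortion energy of partner A at B3LYP-D3(BJ)/def2-SVP in the gas phase, 16.3 kcal/mol, is larger than that of partner B, 10.9 kcal/mol. Between them the calculation then finds an electronic interaction energy of -14.6 kcal/mol between the two distorted partners at the transition state at B3LYP-D3(BJ)/def2-SVP in the gas phase.

Now the saddle point itself, which carries a single imaginary frequency of 485i cm-1. Along the path the bonds change in one stage, and along the path C3-C1 and C9-C8 change together.

Take C9-C8 now: the optimised structure has C9-C8 at 2.30 Å at the transition state. The forecast of 2.32 Å for C9-C8 proved 0.02 Å too long, which counts as a hit. And the other forming bond? Here the structure has C3-C1 at 2.22 Å. The forecast of 2.24 Å for C3-C1 proved 0.02 Å too long, which counts as a hit. For scale, the finished ring has C9-C8 at 1.51 Å at the product end of the path and C3-C1 at 1.49 Å.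

By bond order is meant the Wiberg bond order in the IAO basis, by charge the IAO charge, at B3LYP-D3(BJ)/def2-SVP. How far have the bonds come? The forming pair stands at C9-C8 with a bond order of 0.27 at the transition state and C3-C1 with a bond order of 0.33. The diene chain shows C7-C4 with a bond order of 1.36, C9-C7 with a bond order of 1.56 and C4-C3 with a bond order of 1.46. Between the molecules, partner A has given up 0.12 e of charge at the transition state, and partner B has taken up 0.12 e of charge at the transition state. On the scale of progress, C9-C8 stands at 27% of its change in bond order at the transition state, and C3-C1 stands at 31% of its change in bond order. On average the two forming bonds stand at 29% of their change in bond order. The blind forecast that the transition state would be central does not hold: this is an early transition state.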